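`C[C:2](=[CH2:5])[CH2:3][S:4][C:6]#[N:7]>>C[C:2]([CH2:5][N:7]=[C:6]=[S:4])=[CH2:3]`

`COC(=O)C[C:2](=[CH2:5])[CH2:3][S:4][C:6]#[N:7]>>COC(=O)C[C:2]([CH2:5][N:7]=[C:6]=[S:4])=[CH2:3]`

Taken from left to right as drawn, the one reaction is a [3,3]-sigmatropic rearrangement of an allylic cyanate or thiocyanate to an isocyanate or isothiocyanate and so is the other.

One group is changed between the two structures: the methyl member carries a methyl group on C2, and the (methoxycarbonyl)methyl member carries a (methoxycarbonyl)methyl group there, a methylene carbon bearing a methyl ester. On the left-hand side of each reaction stands an allylic thiocyanate: C2 is doubly bonded to the terminal methylene carbon C5 and singly bonded to C3, C3 holds the sulfur S4, and S4 is joined to C6 of the cyano group, with C6 triply bonded to N7. On the right-hand side stands an allylic isothiocyanate, with C5 bonded to the nitrogen and C3 as the terminal methylene carbon. The bond changes are the same in both members. N7-C5 forms and S4-C3 breaks. C3-C2 rises to a double bond and C2-C5 drops to a single bond. C6-S4 rises to a double bond. N7-C6 is triple on the left-hand side and double on the right-hand side. The changed group sits on C2 on both sides, and C2 is itself an atom whose bonds change. In the (methoxycarbonyl)methyl member, the ester carbon stands two bonds from C2.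

A difference of 1.0 kcal/mol or less is too close to call; above that, the lower reaction energy is the more negative or less positive one; right-hand side less left-hand side, taken between the reactant and the product, each at its lowest located minimum: that is either member's reaction energy; gas phase and electronic energy are common to the four reaction energies; the same structures, those optimised at B3LYP-D3(BJ)/def2-SVP, are used at both levels.

The methyl member's reaction energy at B3LYP/def2-SVP amounts to -12.9 kcal/mol, the (methoxycarbonyl)methyl member's to -11.2 kcal/mol; the difference comes to 1.7 kcal/mol, and the lower value belongs to the methyl member.

At B3LYP-D3(BJ)/def2-SVP the methyl member shows a reaction energy of -11.6 kcal/mol, the (methoxycarbonyl)methyl member one of -11.7 kcal/mol, 0.1 kcal/mol from each other: no lower member is named.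

On paper, the (methoxycarbonyl)methyl member's reaction forwards and the methyl member's backwards add up to an exchange, whose energy is the (methoxycarbonyl)methyl member's reaction energy less the methyl member's.

As the level changes, the methyl member's reaction energy shifts by +1.3 kcal/mol, the (methoxycarbonyl)methyl member's by -0.5 kcal/mol; the difference reads +1.7 kcal/mol at B3LYP/def2-SVP and -0.1 kcal/mol at B3LYP-D3(BJ)/def2-SVP and so changes by 1.8 kcal/mol.

For this class the count runs over 206 pairs, which draw on 148 reactions: a pair's difference changes by a median of 0.7 kcal/mol, against 1.0 kcal/mol for a reaction energy alone, both as sizes; in eight pairs out of ten the change is 1.4 kcal/mol or less; for the 144 pairs that can be ranked at B3LYP/def2-SVP, the ranking at B3LYP-D3(BJ)/def2-SVP is the same in 125, reversed in none and too close to call in 19; this pair is part of that count.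

For a pair of the class that was not counted, estimate the difference at B3LYP-D3(BJ)/def2-SVP by the one at B3LYP/def2-SVP; eight times out of ten the two lie within 1.4 kcal/mol; of the 144 ranked pairs the ranking survives in 125; one reaction energy alone shifts by 1.0 kcal/mol in the median, more than the 0.7 kcal/mol of a difference but short of double; agreement between the two settings is counted; the accuracy of either level is a separate matter.

In this pair the difference changes by 1.8 kcal/mol, outside the rule's 1.4 kcal/mol; and a ranking is possible at B3LYP/def2-SVP (the methyl member lower) but not at B3LYP-D3(BJ)/def2-SVP.

How often such an estimate holds was counted on some computed cases of the class; for further cases it may hold less often.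

On the same geometries the more reliable ωB97M-V/def2-TZVP gives reaction energies of -3.8 kcal/mol for the methyl member and -4.0 kcal/mol for the (methoxycarbonyl)methyl member.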